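`Cl[C:9]#[N+:5][O-:8].O=[N+]([O-])/[CH:3]=[CH:1]/C1CC1`

Let me start with the bonds. C9-C1 forms. O8-C3 forms. Those are the two new bonds, and nothing breaks outright. C9-N5 drops from a triple bond to a double bond. C1-C3 drops to a single bond.

Now the molecules. One is `Cl[C:9]#[N+:5][O-:8]`, three atoms in a row, with chlorine on C9 and a formal negative charge on O8. The other is `O=[N+]([O-])/[CH:3]=[CH:1]/C1CC1`, an alkene with the nitro group on C3 and the cyclopropyl group on C1. I join the carbon end of the first to C1 and the oxygen end to C3. That gives `O=[N+]([O-])[C@@H:3]1[O:8][N:5]=[C:9](Cl)[C@H:1]1C1CC1`. At the saddle point the reacting atoms C9, N5, O8, C3 and C1 form a ring of five.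

The saddle point and the minima on both sides were optimised at B3LYP-D3(BJ)/def2-SVP in the gas phase. The other levels are single points on those geometries.

My questions are plain. How high is the barrier at the level of the geometries? What does each of the other levels give for it? By how much does each differ from the geometry's own level?

I need a convention for this: energies are given in electronic energy at B3LYP-D3(BJ)/def2-SVP in the gas phase, unless something else is named, and a barrier is counted from the separated molecules.

Barriers come next. In the calculation, on the geometries optimised at B3LYP-D3(BJ)/def2-SVP, the saddle point's and those of the minima on both sides, the barrier in electronic energy above the separated molecules in the gas phase comes to 5.0 kcal/mol at B3LYP-D3(BJ)/def2-SVP, 9.3 kcal/mol at M06-2X/6-31G(d) and 9.4 kcal/mol at ωB97X-D/def2-SVP.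

Now the reaction energies, in the same order of levels. The geometry's own level yields a reaction energy in electronic energy between the separate, relaxed molecules of the two sides at B3LYP-D3(BJ)/def2-SVP in the gas phase that comes to -50.1 kcal/mol. The next level has a reaction energy in electronic energy between the separate, relaxed molecules of the two sides at M06-2X/6-31G(d)//B3LYP-D3(BJ)/def2-SVP in the gas phase that comes to -61.2 kcal/mol. The third level comes with a reaction energy in electronic energy between the separate, relaxed molecules of the two sides at ωB97X-D/def2-SVP//B3LYP-D3(BJ)/def2-SVP in the gas phase that comes to -57.1 kcal/mol.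

Then the shifts of the barrier. Set against B3LYP-D3(BJ)/def2-SVP, M06-2X/6-31G(d)//B3LYP-D3(BJ)/def2-SVP raises the barrier, counted from the separated molecules, by 4.2 kcal/mol, both in electronic energy in the gas phase. Set against B3LYP-D3(BJ)/def2-SVP, ωB97X-D/def2-SVP//B3LYP-D3(BJ)/def2-SVP raises the barrier, counted from the separated molecules, by 4.4 kcal/mol, both in electronic energy in the gas phase.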